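The cyclobutane `CC(C)C[C:8]1([N+:1](=[O:5])[O-:6])CC[CH2:7]1` carries two groups on one ring carbon, an isobutyl chain and a nitro group, and that carbon, C8, bears no hydrogen. The neighbouring ring carbon C7 is a methylene unit, and one of its two hydrogens is named H7. The step as drawn is `CC(C)C[C:8]1([N+:1](=[O:5])[O-:6])CC[CH2:7]1>>CC(C)C[C:8]1=[CH:7]CC1.[N:1](=[O:5])[OH:6]`. The step drawn here, read from left to right, is a five-centre loss of nitrous acid from a nitroalkane. In the nitro group, N1 is bonded to C8 and carries the formal positive charge; it holds O5 by a double bond and O6, which carries the formal negative charge, by a single bond. Two bonds break and one forms: C8-N1 breaks, H7-C7 breaks and H7-O6 forms. Between the two ring carbons, C7-C8 rises to a double bond. The hydrocarbon product `CC(C)C[C:8]1=[CH:7]CC1` is a cyclobutene in which C8 bears the isobutyl chain and C7 bears one hydrogen. The second product `[O:5]=[N:1][OH:6]` is nitrous acid, in which the former H7 is bonded to O6 and neither N1 nor O6 carries a formal charge. The two barriers are taken from the reactant at its lowest located minimum; one level serves throughout, B3LYP-D3(BJ)/def2-SVP in the gas phase, for geometries and harmonic frequencies too; in this class one molecule passes through the saddle point. At absolute zero the vibrations still hold energy, the zero-point energy; its change up to the saddle point corrects the electronic barrier. On this step a correction of -5.5 kcal/mol links the electronic barrier, 47.1 kcal/mol, to the barrier with zero-point energy, 41.6 kcal/mol. Four in five of 94 counted steps of the class show a correction from -5.5 kcal/mol to -4.9 kcal/mol, median -5.3 kcal/mol; this step's correction lies at the lower end of that range. The rule to carry over: electronic barrier less 5.3 kcal/mol gives the barrier with zero-point energy, within 0.4 kcal/mol for at least four in five counted steps. Here: 47.1 kcal/mol less 5.3 kcal/mol leaves 41.8 kcal/mol, against 41.6 kcal/mol computed: 0.2 kcal/mol apart, inside the margin.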